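`CC(C)(C)[CH2:9][S:7][S@@:4](C)=[O:3]`

How far is the barrier of this step corrected, and what margin do I keep on a further step of the class?

Start with the ring of five reacting atoms at the saddle point, H9, C9, S7, S4 and O3, in this step: `CC(C)(C)[CH2:9][S:7][S@@:4](C)=[O:3]>>C[S:4][OH:3].CC(C)(C)[CH:9]=[S:7]`. The step drawn here, read from left to right, is a syn elimination of a thiosulfinate over five centres, giving a thiocarbonyl compound and a sulfenic acid.

In the reactant `C[S@@:4](=[O:3])[S:7][CH2:9]C(C)(C)C`, S4 is a stereocentre bearing a methyl group, a double bond to O3 and a single bond to S7. S7 is joined to C9, a methylene carbon that carries a tert-butyl group and H9. In the step, C9-H9 breaks, O3-H9 forms and S7-S4 breaks. C9-S7 rises to a double bond in `CC(C)(C)[CH:9]=[S:7]`, and S4-O3 drops to a single bond in `C[S:4][OH:3]`, where O3 now bears the former H9.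

B3LYP-D3(BJ)/def2-SVP, gas phase, for energies, geometries and harmonic frequencies alike; in this class one molecule passes through the saddle point, and both barriers count from the reactant at its lowest located minimum. Zero-point energy is what a molecule's vibrations keep at absolute zero; a barrier takes in its change from starting point to saddle point. This step's barrier is 16.5 kcal/mol in electronic energy and 12.9 kcal/mol with zero-point energy: a correction of -3.6 kcal/mol. 32 steps of the class are counted: their median correction is -3.6 kcal/mol, and four of five run from -3.7 kcal/mol to -3.3 kcal/mol; this step's correction lies inside that range. The rule to carry over: electronic barrier less 3.6 kcal/mol gives the barrier with zero-point energy, within 0.3 kcal/mol for at least four in five counted steps. Here: 16.5 kcal/mol less 3.6 kcal/mol leaves 12.9 kcal/mol, against 12.9 kcal/mol computed: 0.0 kcal/mol apart, inside the margin. A basis as small as def2-SVP describes oxidised sulfur poorly. B3LYP-D3(BJ)/def2-SVP puts this step's electronic barrier too low: on the same geometries ωB97M-V/def2-TZVP gives 27.3 kcal/mol.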